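In `COC(=O)[c:1]1oc(=O)[cH:9][cH:7][cH:4]1` C1 carries the ester group and is bonded to the ring oxygen, while C9 stands next to the lactone carbonyl carbon. In `CO[C:2]#[C:6]C` C2 carries the methoxy group and C6 carries the methyl group. The step as drawn is `COC(=O)[c:1]1oc(=O)[cH:9][cH:7][cH:4]1.CO[C:2]#[C:6]C>>COC(=O)[C@@:1]12OC(=O)[C@@H:9]([CH:7]=[CH:4]1)[C:2](OC)=[C:6]2C`.

The step drawn here, read from left to right, is a Diels-Alder reaction of a 2-pyrone with an alkyne.

Two bonds form, C9-C2 and C1-C6, and a bridged bicyclic lactone results.

What do the structures alone lead one to picture? The forecaster reasoned that the lactone carbonyl and the ester group would make the pyrone electron-poor. It reasoned that the methoxy group would make the alkyne electron-rich. That polarization should lower the barrier. The forecaster expected costs on the other side: the pyrone would give up its ring delocalization, and the alkyne would have to bend. The forecaster weighed these against each other to reach its barrier. For the reaction energy, the forecaster reasoned that the two new carbon-carbon sigma bonds would make the step strongly favourable. It expected the lost delocalization and the new bicyclic bridge to take back part of that. It concluded that the step would stay clearly downhill.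

How high is the climb? Unless something else is named, an energy here is an electronic energy at ωB97M-V/def2-TZVP on geometries from B3LYP-D3(BJ)/def2-SVP in the gas phase, and a barrier is counted from the separated molecules. On that count the saddle point stands at a 22.2 kcal/mol barrier in electronic energy above the separated molecules at ωB97M-V/def2-TZVP//B3LYP-D3(BJ)/def2-SVP in the gas phase. The blind forecast of 23.0 kcal/mol for the barrier in electronic energy above the separated molecules at ωB97M-V/def2-TZVP//B3LYP-D3(BJ)/def2-SVP in the gas phase lies 0.8 kcal/mol over the calculated value and counts as a hit.

What becomes of that number in the other kinds of energy? With the zero-point term comes a 23.1 kcal/mol barrier in electronic energy with zero-point energy above the separated molecules at ωB97M-V/def2-TZVP//B3LYP-D3(BJ)/def2-SVP in the gas phase. Next in line stands a 22.4 kcal/mol barrier in enthalpy above the separated molecules at ωB97M-V/def2-TZVP//B3LYP-D3(BJ)/def2-SVP in the gas phase.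

The free energy of activation is the free energy of the saddle point minus that of the starting molecules in the same standard state. The calculation has a 37.6 kcal/mol barrier in free energy (harmonic, 1 atm) above the separated molecules at ωB97M-V/def2-TZVP//B3LYP-D3(BJ)/def2-SVP in the gas phase. The treatment of the low modes brings a 37.6 kcal/mol barrier in free energy (low modes after Grimme, 1 atm) above the separated molecules at ωB97M-V/def2-TZVP//B3LYP-D3(BJ)/def2-SVP in the gas phase. The change of standard state brings a 35.7 kcal/mol barrier in free energy (harmonic, 1 M) above the separated molecules at ωB97M-V/def2-TZVP//B3LYP-D3(BJ)/def2-SVP in the gas phase. Both changes at once bring a 35.7 kcal/mol barrier in free energy (low modes after Grimme, 1 M) above the separated molecules at ωB97M-V/def2-TZVP//B3LYP-D3(BJ)/def2-SVP in the gas phase.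

From where is the climb counted? So far the zero has been the pair of separated molecules. The minimum at the reactant end of the path, the complex of the two partners, is a second starting point. From that minimum the computed path shows a 29.5 kcal/mol barrier in electronic energy above the complex of the two partners at ωB97M-V/def2-TZVP//B3LYP-D3(BJ)/def2-SVP in the gas phase. The same saddle point also stands at a 32.0 kcal/mol barrier in free energy (harmonic, 1 M) above the complex of the two partners at ωB97M-V/def2-TZVP//B3LYP-D3(BJ)/def2-SVP in the gas phase.

Where does the step lead?

The step has a reaction energy of -44.1 kcal/mol in electronic energy between the separate, relaxed molecules of the two sides at ωB97M-V/def2-TZVP//B3LYP-D3(BJ)/def2-SVP in the gas phase.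

The blind forecast of -27.0 kcal/mol for the reaction energy in electronic energy between the separate, relaxed molecules of the two sides at ωB97M-V/def2-TZVP//B3LYP-D3(BJ)/def2-SVP in the gas phase lies 17.1 kcal/mol over the calculated value.

The path has a reaction energy of -36.6 kcal/mol in electronic energy between the minima at the two ends of the path at ωB97M-V/def2-TZVP//B3LYP-D3(BJ)/def2-SVP in the gas phase.

The geometry level has a reaction energy of -29.7 kcal/mol in electronic energy between the minima at the two ends of the path at B3LYP-D3(BJ)/def2-SVP in the gas phase.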